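The question is how high the barrier is, and what the transition state looks like, for the step `C[C:4]([O:5][CH2:2][C:7](c1ccc([N+](=O)[O-])cc1)=[CH2:3])=[S:6]>>C[C:4](=[O:5])[S:6][CH2:3][C:7](c1ccc([N+](=O)[O-])cc1)=[CH2:2]`.

The forecaster reasoned that a carbon-oxygen double bond should be far stronger than a carbon-sulfur double bond, and that the product should therefore lie well below the reactant.

The drawings give the atoms involved. In the reactant C4 carries the methyl group, a double bond to S6 and a single bond to O5. O5 is joined to C2, C2 is joined to C7, and C7 has a double bond to C3. The nitrophenyl ring stands on C7 on both sides of the arrow. The chain S6, C4, O5, C2, C7, C3 holds six atoms, and its two ends, S6 and C3, are the pair that must join. S6-C3 forms and O5-C2 breaks in the same step. C4-O5 rises to a double bond and S6-C4 drops to a single bond. C2-C7 rises to a double bond and C7-C3 drops to a single bond.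

As drawn, from left to right, this step is a concerted [3,3] rearrangement of an O-allylic thiono compound to the S-allylic thiolo compound.

The forecaster inferred that a step with such a driving force should pass through an early transition state. It expected O5-C2 to be stretched only modestly at that point. It expected S6-C3 to have only begun to form, at a distance reflecting the large radius of sulfur. The allyl fragment should still look largely like that of the reactant. The forecaster judged the effect of the nitrophenyl group on the barrier to be modest, since that group stands on neither atom of a forming bond. It expected the loss of entropy in the cyclic transition state to add to the free-energy barrier. The forecaster concluded with a single figure for that barrier.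

Now the calculation. Along the path the bonds change in one stage. At the saddle point the six reacting atoms form a ring, and they lie roughly as in the chair form of cyclohexane.

The new bond to sulfur comes first. The product carries an S6-C3 distance of 1.84 Å at the product end of the path. The optimised saddle point has an S6-C3 distance of 2.55 Å at the transition state; the forecast of 2.55 Å for S6-C3 came out exactly right, which counts as a hit.

Next is the bond that breaks, which starts from an O5-C2 distance of 1.44 Å at the reactant end of the path. The saddle point has an O5-C2 distance of 1.87 Å at the transition state. The forecast of 2.05 Å for O5-C2 came out 0.18 Å too long.

Distances are one measure of the ring, and electron counts are another. Charges are IAO charges and bond orders are Wiberg bond orders in the IAO basis, at B3LYP-D3(BJ)/def2-SVP. The two drawn changes appear at the saddle point as S6-C3 with a bond order of 0.32 at the transition state and O5-C2 with a bond order of 0.45. Around C4 the same structure has C4-O5 with a bond order of 1.41 and S6-C4 with a bond order of 1.43. Around C7 it has C2-C7 with a bond order of 1.31 and C7-C3 with a bond order of 1.51.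

The two heteroatoms can be followed along the path. O5 appears as O5 with a charge of -0.30 e at the reactant end of the path and O5 with a charge of -0.40 e at the transition state. The same two points give S6 with a charge of -0.17 e at the reactant end of the path and S6 with a charge of -0.14 e at the transition state.

How far has the structure travelled at the saddle point? S6-C3 has covered 32% of the way to its product bond order, and O5-C2 has covered 50% of the way to its product bond order. On average the two forming and breaking bonds stand at 41% of their change in bond order, and the calculation assigns a synchronicity of 0.79 at the transition state. The blind forecast that the transition state would be early does not hold: the saddle point is central.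

That leaves the energies. Barriers are counted from the minimum at the reactant end of the path; unless something else is named they are given in free energy (low modes after Grimme, 1 atm), in the gas phase, at ωB97M-V/def2-TZVP//B3LYP-D3(BJ)/def2-SVP. The drawn step carries a reaction energy in free energy (low modes after Grimme, 1 atm) between the minima at the two ends of the path at ωB97M-V/def2-TZVP//B3LYP-D3(BJ)/def2-SVP in the gas phase that comes to -15.0 kcal/mol.

The effect of a continuum medium can be read from single structures along the path. Going from the gas phase to a conductor-like polarizable continuum model of toluene at B3LYP-D3(BJ)/def2-SVP, in electronic energy, lowers the barrier, counted from the reactant at its lowest located minimum, by 1.3 kcal/mol. Going from the gas phase to a conductor-like polarizable continuum model of acetonitrile at B3LYP-D3(BJ)/def2-SVP, in electronic energy, lowers the barrier, counted from the reactant at its lowest located minimum, by 2.4 kcal/mol.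

For the height of the barrier itself in the calculation, keeping the structures of the saddle point and of the minima on both sides as B3LYP-D3(BJ)/def2-SVP gave them, the barrier in free energy (low modes after Grimme, 1 atm) above the minimum at the reactant end of the path in the gas phase is 27.0 kcal/mol at B3LYP-D3(BJ)/def2-SVP, 24.9 kcal/mol at B3LYP-D3(BJ)/def2-TZVP, 32.6 kcal/mol at M06-2X/6-31G(d), 31.6 kcal/mol at M06-2X/def2-TZVP and 30.7 kcal/mol at ωB97M-V/def2-TZVP. The blind forecast of 26.0 kcal/mol for the barrier in free energy (low modes after Grimme, 1 atm) above the minimum at the reactant end of the path at ωB97M-V/def2-TZVP//B3LYP-D3(BJ)/def2-SVP in the gas phase came out 4.7 kcal/mol too low.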